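`C[N:6]=[N+:7]=[N-:3].Fc1cccc([C:1]#[CH:4])c1>>C[n:6]1[n:7][n:3][cH:4][c:1]1-c1cccc(F)c1`

`C=C[N:6]=[N+:7]=[N-:3].Fc1cccc([C:1]#[CH:4])c1>>C=C[n:6]1[n:7][n:3][cH:4][c:1]1-c1cccc(F)c1`

The pair shown is made of two reactions of a single class: from left to right as drawn, a 1,3-dipolar cycloaddition of an azide to an alkyne each time.

Same in both: the alkyne partner, a fluorinated benzene ring with the triple bond C1-C4 attached at C1 and a hydrogen on C4, and the azide chain of N6, N7 and N3, with N3 as its free end. Left-hand side of the methyl member: methyl azide plus this alkyne. Left-hand side of the vinyl member: vinyl azide plus the same alkyne. Right-hand side of each: one molecule, with a ring of five atoms, N6, N7, N3, C4 and C1, and the fluorinated benzene ring on C1. New on the right are two bonds, N6-C1 and N3-C4, and these close the ring. No connection between atoms is gone. N7-N3 stays as a ring bond, and C1-C4 stands in the ring, no longer triple. The formal charges of the azide are gone too. The one changed group is the substituent on N6: methyl in the methyl member, vinyl in the vinyl member. On both sides it sits directly on N6, an atom that gets a new bond. On the right, N6 is a ring atom next to C1, so the group stands one atom away from the carbon bearing the fluorinated benzene ring. In the vinyl member, the group's carbon-carbon double bond lies one atom out from N6.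

One definition serves both members: right-hand side less left-hand side, taken between the separate, relaxed molecules of the two sides; reaction energies are ranked with their signs, the more negative being the lower, and not ranked at 1.0 kcal/mol or less apart; what is compared throughout is the electronic reaction energy in the gas phase; the four numbers rest on the structures optimised at B3LYP-D3(BJ)/def2-SVP.

Taken at B3LYP-D3(BJ)/def2-SVP, the reaction energy is -74.2 kcal/mol in the methyl member's case and -70.2 kcal/mol in the vinyl member's; the two differ by 4.0 kcal/mol, with the methyl member the lower.

At B3LYP-D3(BJ)/def2-TZVP, -66.2 kcal/mol is computed as the reaction energy of the methyl member, -62.9 kcal/mol as that of the vinyl member, so that the methyl member lies 3.3 kcal/mol lower.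

On paper, the vinyl member's reaction forwards and the methyl member's backwards add up to an exchange, whose energy is the vinyl member's reaction energy less the methyl member's.

From B3LYP-D3(BJ)/def2-SVP to B3LYP-D3(BJ)/def2-TZVP, +8.0 kcal/mol is the shift of the methyl member's reaction energy and +7.3 kcal/mol that of the vinyl member's; that takes the difference from +4.0 kcal/mol to +3.3 kcal/mol: a change of 0.7 kcal/mol.

The count for this class covers 420 pairs built from 327 reactions: one reaction energy shifts by 8.3 kcal/mol and a pair's difference by 0.5 kcal/mol (median sizes); in eight pairs out of ten the difference changes by 0.9 kcal/mol at most; a lower member is named at B3LYP-D3(BJ)/def2-SVP in 264 pairs; at B3LYP-D3(BJ)/def2-TZVP that member stays lower in 236, gives way in none, and the call is too close in 28; that count includes this pair.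

If the pair is a new one of this class, take the difference as it stands at B3LYP-D3(BJ)/def2-SVP and use that value at B3LYP-D3(BJ)/def2-TZVP: eight pairs out of ten stay within 0.9 kcal/mol; in 236 of the 264 ranked pairs the lower member stays the same; one reaction energy alone shifts by 8.3 kcal/mol in the median, at least double the 0.5 kcal/mol of a difference; the 0.9 kcal/mol reflects how the differences scatter, not how accurate either level is.

For this pair the rule is off by 0.7 kcal/mol, a miss within the 0.9 kcal/mol that covers eight pairs in ten; the ranking is the same both times: the methyl member lies lower at B3LYP-D3(BJ)/def2-SVP and at B3LYP-D3(BJ)/def2-TZVP.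

How often such an estimate holds was counted on some computed cases of the class; for further cases it may hold less often.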